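For the step `C/[CH:5]=[C:4](\O)[C:9](C)(C)[CH:7]=O>>C[CH:5]1[C:4](O)([CH:7]=O)[C:9]1(C)C`, what does the barrier come to in two kinds of calculation, where does the step stand among its class, and what allowance belongs on a next step of that class? As drawn, C5 bears a methyl group and a hydrogen and is double-bonded to C4. C4 bears a hydroxyl group and is joined to C9. C9 is a quaternary carbon with two methyl groups, and its fourth bond goes to C7, the carbon of a formyl group, which bears one hydrogen and a double bond to oxygen. The reactant is thus an enol and an aldehyde in one molecule, with the quaternary carbon between the two functions. Steps of two public data sets, computed anew, with the same pattern of forming, breaking and order-changing bonds between the same elements make up its class. Reactant and product are isomers, one molecule each. In this step the formyl carbon C7 changes its partner: C9-C7 breaks, and C4-C7 forms, a new bond from the formyl carbon to the enol carbon that holds the hydroxyl group. C9-C5 forms as well, between the carbon with the two methyl groups and the carbon with the one methyl group. C4-C5 drops to a single bond. The hydroxyl group stays on C4, and the formyl group keeps its hydrogen and its oxygen. At the saddle point C4, C5, C7 and C9 form a ring of four atoms. New in the product is a cyclopropane ring of three carbons, C4, C5 and C9, and C4 now bears both the hydroxyl group and the formyl group. Geometries from B3LYP-D3(BJ)/def2-SVP; on them electronic energies in the gas phase, barriers from the minimum at the reactant end of the path. At B3LYP/def2-SVP this step's barrier is 73.9 kcal/mol, at B3LYP-D3(BJ)/def2-SVP 73.6 kcal/mol: a move by -0.3 kcal/mol. Of its class 256 steps are computed alike: for them that move has a median of -0.5 kcal/mol, and eight of ten lie between -1.8 kcal/mol and +0.2 kcal/mol: this step lies inside that span. A small median move, -0.5 kcal/mol: what counts on a next step of this class computed alike is the allowance, 1.3 kcal/mol around the barrier at B3LYP/def2-SVP with the median added: it held in eight of ten or more of these steps. On this step itself 73.9 kcal/mol with the median added gives 73.4 kcal/mol, 0.2 kcal/mol from the 73.6 kcal/mol at B3LYP-D3(BJ)/def2-SVP: within that allowance; with nothing added the two barriers lie 0.3 kcal/mol apart; this step is one of the 256 steps counted.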